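A: Start from the drawing, `C[CH2:8][C:4](N)(N)[NH:2][CH3:5]`. C4 is a carbon with four single bonds: two amino groups, the ethyl group through C8, and N2. N2 carries one hydrogen and the methyl carbon C5, and H5 is one of the hydrogens on C5.

B: And the products?

A: `[CH2:5]=[NH+:2][C-:4](N)N` and ethane, `C[CH3:8]`. To get there, C4-C8 breaks and C5-H5 breaks, while C8-H5 forms. The ethyl group leaves C4 and takes a hydrogen from the methyl group with it.

B: What does the drawing put on the fragment that stays?

A: A formal negative charge on C4, a formal positive charge on N2, and a double bond from N2 to C5. The two amino groups remain on C4.

B: Which atoms take part at the saddle point?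

A: C4, N2, C5, H5 and C8. At the saddle point these reacting atoms form a ring of five atoms.

B: Where were the geometries found?

A: The saddle point and the minima on both sides of it were optimised at B3LYP-D3(BJ)/def2-SVP in the gas phase. Each of the other levels is a single point on those geometries.

B: Then the open questions are plain. How high is the barrier, and by how much does the number move from one level to the next?

A: A convention comes ahead of any energy: barriers are counted from the minimum at the reactant end of the path; unless something else is named they are given in electronic energy, in the gas phase, at B3LYP-D3(BJ)/def2-SVP.

B: Go through the barriers, beginning with the geometry's own level.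

A: For all four levels, on the geometries optimised at B3LYP-D3(BJ)/def2-SVP, the saddle point's and those of the minima on both sides, the barrier in electronic energy above the minimum at the reactant end of the path in the gas phase comes to 71.0 kcal/mol at B3LYP-D3(BJ)/def2-SVP, 71.0 kcal/mol at B3LYP/def2-SVP, 79.8 kcal/mol at M06-2X/def2-TZVP and 79.9 kcal/mol at ωB97M-V/def2-TZVP.

B: And the energy between the two ends of the path?

A: At the geometry's own level the calculation gives a reaction energy of 44.5 kcal/mol in electronic energy between the minima at the two ends of the path at B3LYP-D3(BJ)/def2-SVP in the gas phase. Next in the same order comes a reaction energy of 42.4 kcal/mol in electronic energy between the minima at the two ends of the path at B3LYP/def2-SVP//B3LYP-D3(BJ)/def2-SVP in the gas phase.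

B: The two levels with the other basis set?

A: There the calculation gives a reaction energy of 50.7 kcal/mol in electronic energy between the minima at the two ends of the path at M06-2X/def2-TZVP//B3LYP-D3(BJ)/def2-SVP in the gas phase. For the fourth level it gives a reaction energy of 53.1 kcal/mol in electronic energy between the minima at the two ends of the path at ωB97M-V/def2-TZVP//B3LYP-D3(BJ)/def2-SVP in the gas phase.

B: Now the shifts of the barrier against the geometry's own level, in the same order.

A: Set against B3LYP-D3(BJ)/def2-SVP, B3LYP/def2-SVP//B3LYP-D3(BJ)/def2-SVP moves the barrier, counted from the minimum at the reactant end of the path, by 0.0 kcal/mol, which counts as about the same, both in electronic energy in the gas phase.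

B: Then the next one.

A: Set against B3LYP-D3(BJ)/def2-SVP, M06-2X/def2-TZVP//B3LYP-D3(BJ)/def2-SVP raises the barrier, counted from the minimum at the reactant end of the path, by 8.9 kcal/mol, both in electronic energy in the gas phase.

B: And the fourth?

A: Set against B3LYP-D3(BJ)/def2-SVP, ωB97M-V/def2-TZVP//B3LYP-D3(BJ)/def2-SVP raises the barrier, counted from the minimum at the reactant end of the path, by 8.9 kcal/mol, both in electronic energy in the gas phase.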